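`c1coc([S@@:1]([CH2:8][CH:6]=[CH2:4])=[O:5])n1`

Sulfur S1 carries three groups as drawn: the oxygen O5, an oxazole ring bound through its carbon between ring oxygen and ring nitrogen, and an allyl chain bound through its methylene end C8. Along that chain C8 is joined to C6, and C6 is joined by a double bond to the terminal carbon C4. The reaction as drawn is `c1coc([S@@:1]([CH2:8][CH:6]=[CH2:4])=[O:5])n1>>c1coc([S:1][O:5][CH2:4][CH:6]=[CH2:8])n1`. C4-O5 forms and C8-S1 breaks, so the chain ends up bound to oxygen through C4. C4-C6 drops to a single bond, C6-C8 rises to a double bond, and S1-O5 drops to a single bond. The step drawn here, read from left to right, is a [2,3]-sigmatropic rearrangement of an allylic sulfoxide or selenoxide (the Mislow-Evans type).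

From these structures the forecaster reasoned that the carbon-sulfur bond of an allyl sulfoxide would be weak. The electron-withdrawing oxazole ring should make the departing sulfur fragment a good leaving partner and should lower the barrier. The forecaster argued that the step would still trade a strong sulfur-oxygen double bond for a carbon-oxygen single bond. That trade would leave the product side only weakly favoured and would keep the barrier up. The forecaster expected the long, weak carbon-sulfur bond to stretch a long way before the carbon-oxygen bond was substantially made. The forecaster reasoned that the breaking bond would be considerably elongated at the transition state and that the forming bond would be still unfinished. The forecaster concluded that the breaking bond would be the one further along.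

For scale, the path has a C8-S1 distance of 1.88 Å at the reactant end of the path and a C4-O5 distance of 1.44 Å at the product end of the path. The reacting atoms S1, O5, C4, C6 and C8 form a ring of five atoms at the transition state, a saddle point with a single imaginary frequency of 234i cm-1. In the calculation that saddle point has C4-O5 at 2.21 Å and C8-S1 at 2.45 Å at the transition state. The forecast of 2.05 Å for C4-O5 came out 0.16 Å too short. As for the breaking bond, the forecast of 2.35 Å for C8-S1 came out 0.10 Å too short, which counts as a hit.

How far has each bond come? Charges are IAO charges and bond orders are Wiberg bond orders in the IAO basis, at B3LYP-D3(BJ)/def2-SVP. The saddle point carries a C4-O5 bond order of 0.27 at the transition state and a C8-S1 bond order of 0.37. In terms of progress, C4-O5 has made 28% of its change in bond order, and C8-S1 has made 55% of its change in bond order. The blind forecast that C8-S1 would be further along than C4-O5 at the transition state holds: at the transition state, C4-O5 is less advanced than C8-S1. The two forming and breaking bonds have made 42% of their change in bond order on average at the transition state, and the saddle point is central. The allyl skeleton and the sulfur-oxygen link carry a C6-C8 bond order of 1.42 at the transition state, a C4-C6 bond order of 1.55 and an S1-O5 bond order of 1.20. What of the charges on the two atoms of that link? The sulfur atom shows 1.07 e on S1 at the reactant end of the path and 0.77 e on S1 at the transition state. The oxygen atom shows -0.85 e on O5 at the reactant end of the path and -0.71 e on O5 at the transition state.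

How high is the climb to this saddle point? Unless something else is named, an energy here is an electronic energy at M06-2X/def2-TZVP on geometries from B3LYP-D3(BJ)/def2-SVP in the gas phase, and a barrier is counted from the reactant at its lowest located minimum. In the calculation, keeping the structures of the saddle point and of the minima on both sides as B3LYP-D3(BJ)/def2-SVP gave them, the barrier in electronic energy above the reactant at its lowest located minimum in the gas phase is 10.7 kcal/mol at B3LYP-D3(BJ)/def2-SVP, 12.3 kcal/mol at B3LYP-D3(BJ)/6-31G(d), 16.0 kcal/mol at B3LYP-D3(BJ)/def2-TZVP, 14.0 kcal/mol at PBE0-D3(BJ)/def2-SVP and 21.9 kcal/mol at M06-2X/def2-TZVP. The blind forecast of 22.0 kcal/mol for the barrier in electronic energy above the reactant at its lowest located minimum at M06-2X/def2-TZVP//B3LYP-D3(BJ)/def2-SVP in the gas phase came out 0.1 kcal/mol too high, which counts as a hit. For the end of the step, the calculation gives a reaction energy in electronic energy between the separate, relaxed molecules of the two sides at M06-2X/def2-TZVP//B3LYP-D3(BJ)/def2-SVP in the gas phase that comes to -5.3 kcal/mol. By experiment, the equilibrium between an allylic sulfoxide and its sulfenate usually lies on the side of the sulfoxide.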